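Look at this step with me: `C=[C:6](C)[C:9](=O)[N:5]=[C:8]=N>>[H]/N=[C:8](/[N:5]=[C:9]=O)[C:6](=C)C`. C8-C6 has to be made and C6-C9 has to be broken. A class means here the same pattern of bonds that form, break or change their order, between the same elements; its members are steps of two public data sets, computed anew.

What is the reactant? It is an acyl carbodiimide. Read along its chain and you meet the carbonyl carbon C9, which carries a double bond to oxygen and a single bond to N5. N5 is double-bonded to C8, and C8 is double-bonded in turn to a terminal nitrogen bearing one hydrogen. You can see that C8 has two nitrogen neighbours and no carbon neighbour. And what is the third substituent on C9? It is C6, which bears a methyl group and a double bond to a methylene end: an isopropenyl group.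

Which bonds change? Four, all among the atoms C6, C9, N5 and C8. C8-C6 forms, and C6-C9 breaks: the isopropenyl group changes its point of attachment, and its methyl group and methylene end stay as drawn. N5-C9 rises to a double bond, and C8-N5 drops to a single bond. At the saddle point, these reacting atoms form a ring of four atoms.

What is new in the product? C9 now bears two double bonds, one to N5 and one to oxygen, and that makes an isocyanate group. C8 now bears the isopropenyl group, a single bond to N5 and its double bond to the terminal nitrogen, which keeps its hydrogen: an imine carbon.

Both barriers are electronic energies in the gas phase, counted from the minimum at the reactant end of the path, on geometries from B3LYP-D3(BJ)/def2-SVP. Between M06-2X/def2-TZVP and ωB97M-V/def2-TZVP this step's barrier moves by -1.4 kcal/mol: from 59.8 kcal/mol to 58.4 kcal/mol. Among the 135 steps of its class computed alike the median move is +0.7 kcal/mol; between -1.7 kcal/mol and +2.5 kcal/mol lie eight of ten: this step lies inside that span. What to allow for on a next step of this class computed alike: 2.4 kcal/mol around the barrier at M06-2X/def2-TZVP with the class's median added, as in eight of ten or more of these steps. On this step itself 59.8 kcal/mol with the median added gives 60.5 kcal/mol, 2.1 kcal/mol from the 58.4 kcal/mol at ωB97M-V/def2-TZVP: within that allowance; with nothing added the two barriers lie 1.4 kcal/mol apart; this step is itself among the 135 steps counted.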